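`CC(=O)/[CH:5]=[CH:8]/[CH:2]=[CH2:7].FC(F)C[CH:9]=[O:1]`

The ring of atoms in which the bonds change runs C5, C8, C2, C7, O1, C9 and back to C5, six atoms in all, in the step `CC(=O)/[CH:5]=[CH:8]/[CH:2]=[CH2:7].FC(F)C[CH:9]=[O:1]>>CC(=O)[C@H:5]1[CH:8]=[CH:2][CH2:7][O:1][C@@H:9]1CC(F)F`. The step drawn here, read from left to right, is a hetero-Diels-Alder reaction of a diene with a heterodienophile. The diene `[CH2:7]=[CH:2]/[CH:8]=[CH:5]/C(C)=O` carries its carbonyl group on C5 and ends in a methylene at C7, and the heterodienophile `[O:1]=[CH:9]CC(F)F` brings C9 and O1, the carbon and the oxygen of its aldehyde group. Reading the drawing across, C5-C9 forms and C7-O1 forms, so two new bonds close the ring. C8-C2 rises to a double bond, while C5-C8, C2-C7 and C9-O1 each drop to a single bond. The transition state on this path is exo, with the carbonyl group on C5 turned s-trans to the C5-C8 double bond.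

A chemist planning this step asks for one number, the barrier, yet one saddle point can carry several. How high is it? From which starting point is it counted? How much does it move when the same structures are taken to another level?

A word on the terms: what follows is electronic energy at ωB97M-V/def2-TZVP on geometries from B3LYP-D3(BJ)/def2-SVP in the gas phase, with each barrier counted from the separated molecules, wherever nothing else is named. The two molecules face a barrier that comes to 24.1 kcal/mol in electronic energy above the separated molecules at ωB97M-V/def2-TZVP//B3LYP-D3(BJ)/def2-SVP in the gas phase.

The second starting point is the complex of the two molecules, the minimum at the reactant end of the path. This start gives a barrier that comes to 27.9 kcal/mol in electronic energy above the complex of the two partners at ωB97M-V/def2-TZVP//B3LYP-D3(BJ)/def2-SVP in the gas phase. The gap between the two zeros can be read at the level of the geometries as well. Counted from the complex of the two partners the barrier in electronic energy at B3LYP-D3(BJ)/def2-SVP in the gas phase is 7.6 kcal/mol higher than counted from the separated molecules. The depth of the complex is no sharp number here: in a double-zeta basis close partners borrow each other's basis functions, and that lowers both the complex and the transition state by a few kcal/mol against the separated molecules.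

Now the level of theory. The structures stay as they are, and the only thing that changes is the method that prices them. One set of structures, the saddle point and the minima on both sides as optimised at B3LYP-D3(BJ)/def2-SVP, gives a barrier in electronic energy above the separated molecules in the gas phase of 16.7 kcal/mol at B3LYP-D3(BJ)/def2-SVP, 26.1 kcal/mol at B3LYP/6-31G(d), 18.4 kcal/mol at M06-2X/6-31G(d), 23.4 kcal/mol at M06-2X/def2-TZVP and 24.1 kcal/mol at ωB97M-V/def2-TZVP. Each of these can be held against the level that produced the geometries. For one, in electronic energy in the gas phase, the change from B3LYP-D3(BJ)/def2-SVP to B3LYP/6-31G(d)//B3LYP-D3(BJ)/def2-SVP raises the barrier, counted from the separated molecules, by 9.4 kcal/mol. For another, in electronic energy in the gas phase, the change from B3LYP-D3(BJ)/def2-SVP to M06-2X/6-31G(d)//B3LYP-D3(BJ)/def2-SVP raises the barrier, counted from the separated molecules, by 1.7 kcal/mol. And for a third, in electronic energy in the gas phase, the change from B3LYP-D3(BJ)/def2-SVP to M06-2X/def2-TZVP//B3LYP-D3(BJ)/def2-SVP raises the barrier, counted from the separated molecules, by 6.7 kcal/mol.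

Where does the step lead? The atoms end up in `CC(=O)[C@H:5]1[CH:8]=[CH:2][CH2:7][O:1][C@@H:9]1CC(F)F`, a ring of six atoms holding O1, with the carbonyl group on C5 and the fluorinated side chain on C9. The path shows a reaction energy that comes to -14.5 kcal/mol in electronic energy between the minima at the two ends of the path at ωB97M-V/def2-TZVP//B3LYP-D3(BJ)/def2-SVP in the gas phase. The path has a reaction energy that comes to -10.1 kcal/mol in electronic energy between the minima at the two ends of the path at B3LYP-D3(BJ)/def2-SVP in the gas phase.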